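`O=[CH:6]/[C:8](O)=[CH:2]\O`

What does the drawing settle, and what does it leave open? Start with the groups. C6 bears the aldehyde oxygen and H6, and it is joined to C8. C8 bears a hydroxyl group and a double bond to C2, while C2 bears a hydroxyl group of its own and one hydrogen. The reaction as drawn is `O=[CH:6]/[C:8](O)=[CH:2]\O>>O=[C:6]=[C:8](O)[CH2:2]O`. On the right, C6 keeps its oxygen and has lost H6, while C2 carries two hydrogens beside its hydroxyl group. The list of changes is short: C2-H6 forms, C6-H6 breaks, C8-C2 drops to a single bond and C8-C6 rises to a double bond. H6 thus passes from C6 to C2 across C8, and at the transition state the reacting atoms H6, C6, C8 and C2 form a ring of four atoms. The height of the barrier and the timing of these changes cannot be read from the drawing.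

What would one expect from the structures alone? The forecaster reasoned that a hydrogen shift between two carbons linked only through a third would be among the most difficult steps open to a small molecule. The forecaster thought the orbital phases across the three carbons would work against a smooth cyclic transition state. The forecaster pictured H6 moving toward C2 with partial hydride character. The two hydroxyl groups could then temper positive character at C2 and C8, and the aldehyde oxygen could hold negative character. The forecaster judged that these groups would offset the difficulty only in part. From that balance it guessed a value for the barrier. The reactant was thought to be the better stabilised by conjugation, so the step should run uphill and the transition state should be late. At that point H6 should be largely detached from C6 and already close to C2. The forecaster expected C6-H6 to loosen first because H6 would have to travel. C2-H6 should be completed only near the end. A single hydrogen transit with no intermediate should mean one stage through one transition state.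

What has to be known to test all this? Where does the saddle point lie, how high does it stand, do the two bonds to H6 change in turn, and how many stages does the path have? Each question needs a yardstick first. Unless something else is named, an energy here is an electronic energy at B3LYP-D3(BJ)/def2-SVP in the gas phase, and a barrier is counted from the minimum at the reactant end of the path. By bond order is meant the Wiberg bond order in the IAO basis.

Where, then, does the saddle point sit, and how do the two bonds to H6 look there? The transition state lies at 46% of the stretch of the path in which the bonds change. At 46% of the stretch of the path in which the bonds change the electronic energy at B3LYP-D3(BJ)/def2-SVP in the gas phase is 68.0 kcal/mol above the minimum at the reactant end of the path, with C2-H6 at 1.59 Å (bond order 0.34), C6-H6 at 1.34 Å (0.50). The blind forecast that the transition state would be late does not hold: judged by how far the bond changes have come, the transition state is central.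

How high is that saddle point, measured properly? The calculation gives a barrier of 68.0 kcal/mol in electronic energy above the minimum at the reactant end of the path at B3LYP-D3(BJ)/def2-SVP in the gas phase. Beside it stands a barrier of 69.4 kcal/mol in electronic energy above the minimum at the reactant end of the path at ωB97M-V/def2-TZVP//B3LYP-D3(BJ)/def2-SVP in the gas phase. For the height, the blind forecast of 70.0 kcal/mol for the barrier in electronic energy above the minimum at the reactant end of the path at B3LYP-D3(BJ)/def2-SVP in the gas phase came out 2.0 kcal/mol too high, which counts as a hit.

A single geometry cannot settle the timing, so the next question concerns the whole stretch. At what point of the path does each bond to H6 pass the middle of its change? C6-H6 reaches half of its change at 49% of the stretch of the path in which the bonds change, and C2-H6 reaches half of its change at 54% of that stretch. Taking up the sequence, the blind forecast that C6-H6 would change before C2-H6 along the path does not hold: along the path C6-H6 and C2-H6 change together.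

How many stages does the path run in? The forecast that the path would run in one stage holds: along the path the bonds change in one stage.

One more place needs inspecting, the far side of the saddle point. How far does H6 stand from C6 and from C2 there, and what energy does the molecule have? At 92% of the stretch of the path in which the bonds change the electronic energy at B3LYP-D3(BJ)/def2-SVP in the gas phase is 42.3 kcal/mol above the minimum at the reactant end of the path, with C2-H6 at 1.15 Å (bond order 0.85), C6-H6 at 1.87 Å (0.06). The point at 92% of that stretch is not the path's end: its energy stands 21.7 kcal/mol above the minimum at the product end of the path. The whole step carries a 20.6 kcal/mol reaction energy in electronic energy between the minima at the two ends of the path at B3LYP-D3(BJ)/def2-SVP in the gas phase.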